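Look at what sits around the reacting atoms and you find a trimethylsilyl group on a methylene carbon, and next to that methylene carbon a carbonyl carbon that carries an acetyl group: `CC(=O)[C:5](=[O:9])[CH2:6][Si:4](C)(C)C>>CC(=O)[C:5]([O:9][Si:4](C)(C)C)=[CH2:6]`. The step drawn here, read from left to right, is a 1,3-shift of a silyl group from carbon to oxygen. What is the molecule on the left? It is an open-chain diketone with its two carbonyl groups side by side: C5 is bonded to O9 by a double bond, the acetyl carbonyl stands on one side of C5, and the methylene C6 stands on the other, with Si4 on C6. And what is the molecule on the right? It is again an open chain, now with one carbonyl group, that of the acetyl group on C5. O9 stands on C5 by a single bond and carries the silyl group, while C6 is now a methylene end with two hydrogens. Which bond is new on the product side? Si4-O9 forms, joining silicon to oxygen. Which bond is gone? Si4-C6 breaks: Si4 passes from C6 to O9. Between these two atoms, C6-C5 rises to a double bond and C5-O9 drops to a single bond. A reaction energy is the difference between the reactant and the product, each at its lowest located minimum; the geometries come from B3LYP-D3(BJ)/def2-SVP and stay the same at both levels; the energies are electronic, in the gas phase. From B3LYP/def2-SVP to B3LYP-D3(BJ)/def2-SVP this step's reaction energy goes from -12.4 kcal/mol to -11.4 kcal/mol; that is a shift of +1.0 kcal/mol. In this class, with 203 steps counted, the median shift is +1.4 kcal/mol, with eight of ten between +0.2 kcal/mol and +2.8 kcal/mol; this step, one of those counted, lies inside that span. As to a further step of the class, its reaction energy at B3LYP/def2-SVP plus 1.4 kcal/mol stands for the one at B3LYP-D3(BJ)/def2-SVP; the margin is 1.4 kcal/mol, that span's farthest reach from its median; it is the shift's spread that the margin measures: how near either level comes to the true value is another matter. On this step: -12.4 kcal/mol plus 1.4 kcal/mol gives -11.0 kcal/mol, against -11.4 kcal/mol at B3LYP-D3(BJ)/def2-SVP, 0.4 kcal/mol away, inside the margin.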